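Bonds to make and break, by label. `Br[C:4]#[N+:6][O-:2]` is a three-atom unit with a bromine on C4: C4 is triple-bonded to N6 as drawn, and N6 is bonded to O2, with a formal plus charge on N6 and a formal minus charge on O2. `CC(=O)OC[CH:5]=[C:8](C)C` has one carbon-carbon double bond, C5-C8. C5 carries one hydrogen and the methylene group that leads to the ester oxygen; C8 carries two methyl groups. Whichever way the two molecules meet, C4 and O2 each take up one new bond to a carbon of that double bond. C5-C8 drops to a single bond, and C4-N6 goes from triple to double as drawn. The new ring holds C4, N6, O2, C5 and C8, five atoms in all, and the bromine stays on C4.

The fork is about which carbon goes with which end. On the methyl-bearing carbon at oxygen path, `Br[C:4]#[N+:6][O-:2].CC(=O)OC[CH:5]=[C:8](C)C>>CC(=O)OC[C@@H:5]1[C:4](Br)=[N:6][O:2][C:8]1(C)C`, C4-C5 and O2-C8 form. The product is `CC(=O)OC[C@@H:5]1[C:4](Br)=[N:6][O:2][C:8]1(C)C`, with O2 on the carbon that holds the two methyl groups and C4 on the carbon that holds the ester side chain. On the methyl-bearing carbon at carbon path, `Br[C:4]#[N+:6][O-:2].CC(=O)OC[CH:5]=[C:8](C)C>>CC(=O)OC[C@@H:5]1[O:2][N:6]=[C:4](Br)[C:8]1(C)C`, C4-C8 and O2-C5 form. The product is `CC(=O)OC[C@@H:5]1[O:2][N:6]=[C:4](Br)[C:8]1(C)C`, where the two ring carbons have swapped partners: O2 sits on the carbon with the ester side chain, and C4 on the carbon with the two methyl groups. Each path makes two new bonds, and at each transition state the reacting atoms form a ring of five atoms.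

Questions to keep open. How high is each barrier? Which path has the lower one? How far has each transition state come, and how even is the progress of the two new bonds? What do C5 and C8 look like at each saddle point? And how do the two ring products compare?

Heights of the two saddle points come up now, and the convention for them goes here: barriers are counted from the separated molecules; unless something else is named they are given in electronic energy, in the gas phase, at ωB97M-V/def2-TZVP//B3LYP-D3(BJ)/def2-SVP. Setting the two paths side by side, from the methyl-bearing carbon at oxygen path to the methyl-bearing carbon at carbon path the barrier in electronic energy above the separated molecules at ωB97M-V/def2-TZVP//B3LYP-D3(BJ)/def2-SVP in the gas phase goes up by 1.2 kcal/mol, from 10.9 kcal/mol to 12.1 kcal/mol. For the verdict, the methyl-bearing carbon at oxygen path is favoured over the methyl-bearing carbon at carbon path, of the paths computed.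

What sets the two transition states apart? For the bond orders and charges behind that question, the charges are IAO charges and the bond orders are of Wiberg's kind, in the IAO basis, at B3LYP-D3(BJ)/def2-SVP. How far along the reaction coordinate do the saddle points sit? In the calculation, the transition state is early in both paths. One line to keep for what the paths share: the two paths are about the same in the mean share of their change in bond order that the two forming bonds have made, the charge on C4 and the charge on O2, all at the transition state.

The differences are the thing to study. How even is the progress of the two new bonds? Here the synchronicity at the transition state of the methyl-bearing carbon at carbon path, 0.90, is larger than that at the transition state of the methyl-bearing carbon at oxygen path, 0.84.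

Then the two former double-bond carbons, which swap partners between the paths. The computed charges are -0.17 e on C5 at the transition state of the methyl-bearing carbon at oxygen path and 0.07 e on C8. Its rival has -0.12 e on C5 at the transition state of the methyl-bearing carbon at carbon path and 0.04 e on C8.

Now the two ring products, each relaxed on its own. Comparing them, the reaction energy in electronic energy between the separate, relaxed molecules of the two sides at ωB97M-V/def2-TZVP//B3LYP-D3(BJ)/def2-SVP in the gas phase on the methyl-bearing carbon at oxygen path, -60.5 kcal/mol, is lower than that on the methyl-bearing carbon at carbon path, -58.3 kcal/mol.

One pair of barriers still to note, from the calculation that supplied the geometries: the barrier in electronic energy above the separated molecules at B3LYP-D3(BJ)/def2-SVP in the gas phase on the methyl-bearing carbon at oxygen path, 5.7 kcal/mol, and that on the methyl-bearing carbon at carbon path, 6.5 kcal/mol, are about the same.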